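Start with what you can read off the drawing. The first molecule is `CC(C)[C:1]#[N+:6][O-:5]`: an isopropyl group sits on C1, and C1 is bound to N6, which in turn carries O5. N6 bears a formal positive charge and O5 a formal negative one. The second molecule is `CO[C:4]#[CH:7]`: a methoxy group sits on C4, and C7, at the other end of the triple bond, carries a hydrogen.

What can these two do? C1 and O5 are the ends of a three-atom chain, C4 and C7 are the ends of the triple bond, and a five-membered ring can close between them. You have two ways to pair the ends. One pairing forms C1-C7 and O5-C4, and the methoxy-bearing carbon ends up bound to the ring oxygen: `CC(C)[C:1]#[N+:6][O-:5].CO[C:4]#[CH:7]>>CO[c:4]1[o:5][n:6][c:1](C(C)C)[cH:7]1`. That is the substituted carbon at oxygen path, with `CO[c:4]1[cH:7][c:1](C(C)C)[n:6][o:5]1` as its product. The other pairing forms C1-C4 and O5-C7, and the methoxy-bearing carbon ends up bound to the ring carbon that carries the isopropyl group: `CC(C)[C:1]#[N+:6][O-:5].CO[C:4]#[CH:7]>>CO[c:4]1[c:1](C(C)C)[n:6][o:5][cH:7]1`. That is the substituted carbon at carbon path, with `COc1conc1C(C)C` as its product.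

Which pairing would you pick from the structures alone? The forecaster reasoned that the methoxy group on C4 would push electron density onto C7. The forecaster judged that C4 would then be the electron-poor end of the alkyne. The forecaster thought that C1 should be the electrophilic end of the nitrile oxide and O5 its nucleophilic end. The forecaster argued that the best match would join C1 with C7 and O5 with C4. The forecaster reasoned that the isopropyl group on C1 would get in the way of the methoxy-bearing C4 in the other pairing. The forecaster expected that the substituted carbon at oxygen path would have the lower barrier, and that a clear gap would separate the two barriers.

The level is ωB97M-V/def2-TZVP//B3LYP-D3(BJ)/def2-SVP in the gas phase, the energies are given in electronic energy and a barrier is counted from the separated molecules, unless something else is named. The blind forecast that the substituted carbon at oxygen path would have the lower barrier holds: the barrier in electronic energy above the separated molecules at ωB97M-V/def2-TZVP//B3LYP-D3(BJ)/def2-SVP in the gas phase on the substituted carbon at oxygen path, 13.2 kcal/mol, is lower than that on the substituted carbon at carbon path, 14.6 kcal/mol. And the size of the gap? The blind forecast of 4.0 kcal/mol for the gap by which the substituted carbon at oxygen path would lie below the other, both barriers taken in electronic energy above the separated molecules at ωB97M-V/def2-TZVP//B3LYP-D3(BJ)/def2-SVP in the gas phase, came out 2.6 kcal/mol too large.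

Now walk along each path to its transition state. In the calculation the reacting atoms form a ring of five atoms there on both paths. How far has each new bond come? Bond orders are Wiberg bond orders in the IAO basis and charges are IAO charges, at B3LYP-D3(BJ)/def2-SVP. The transition state is early in both paths. Take the substituted carbon at oxygen path: C1-C7 has made 22% of its change in bond order at the transition state of the substituted carbon at oxygen path, and O5-C4 has made 12% of its change in bond order. Turn to the substituted carbon at carbon path, where C1-C4 has made 22% of its change in bond order at the transition state of the substituted carbon at carbon path, and O5-C7 has made 17% of its change in bond order.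

Now set the two barriers side by side. The substituted carbon at oxygen path is favoured over the substituted carbon at carbon path, of the paths computed, and the barrier in electronic energy above the separated molecules at ωB97M-V/def2-TZVP//B3LYP-D3(BJ)/def2-SVP in the gas phase of the substituted carbon at oxygen path lies 1.4 kcal/mol below that of the substituted carbon at carbon path. What about the method used for the geometries? The barrier in electronic energy above the separated molecules at B3LYP-D3(BJ)/def2-SVP in the gas phase on the substituted carbon at carbon path, 9.8 kcal/mol, is higher than that on the substituted carbon at oxygen path, 7.8 kcal/mol. And the products? The reaction energy in electronic energy between the separate, relaxed molecules of the two sides at ωB97M-V/def2-TZVP//B3LYP-D3(BJ)/def2-SVP in the gas phase on the substituted carbon at oxygen path, -94.6 kcal/mol, is lower than that on the substituted carbon at carbon path, -87.4 kcal/mol.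

What sets the two transition states apart? Begin with the carbon of the nitrile oxide. The charge on C1 at the transition state of the substituted carbon at carbon path, 0.03 e, and that at the transition state of the substituted carbon at oxygen path, 0.04 e, are about the same. The alkyne carbons come next. You find -0.33 e on C7 at the transition state of the substituted carbon at oxygen path and 0.19 e on C4. The other path shows 0.11 e on C4 at the transition state of the substituted carbon at carbon path and -0.29 e on C7. Then look at the oxygen. The charge on O5 at the transition state of the substituted carbon at oxygen path, -0.39 e, is more negative than that at the transition state of the substituted carbon at carbon path, -0.32 e.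

Does the charge on O5 at the transition state go along with the barrier here?

In this pair the lower barrier in electronic energy above the separated molecules at ωB97M-V/def2-TZVP//B3LYP-D3(BJ)/def2-SVP in the gas phase goes with the more negative charge on O5 at the transition state.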